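How high is the barrier of this step at each level of theory, and how much does it shift from one level to the next?

Start with the bonds in `C[CH:8]=[N+:5]=[N-:7].COc1ccc(N=[C:6]=[S:9])cc1>>COc1ccc(/N=[C:6]2\[C@@H:8](C)[N:5]=[N:7][S:9]2)cc1`: C8-C6 and N7-S9 form, while C8-N5 drops to a single bond and C6-S9 drops to a single bond. C8 is the diazo carbon that carries the methyl group, and it stays attached to that group. C6 and S9 come from the isothiocyanate, and N7 is the end nitrogen of the diazo group. The product therefore holds a ring of five atoms, with the methoxyphenyl-bearing nitrogen attached to C6 outside that ring.

As drawn, from left to right, this step is a 1,3-dipolar cycloaddition of a diazo compound to an isothiocyanate.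

At the saddle point the reacting atoms form a ring of five atoms. That saddle point and the minima on both sides were optimised at B3LYP-D3(BJ)/def2-SVP, and every other level here is a single point on those structures. How high is the barrier, and what is the reaction energy?

Unless something else is named, barriers are counted from the separated molecules and given in electronic energy, in the gas phase, at B3LYP-D3(BJ)/def2-SVP. Starting from the geometry's own level, the calculation arrives at a barrier of 12.8 kcal/mol above the separated molecules, in electronic energy at B3LYP-D3(BJ)/def2-SVP in the gas phase. For the whole step it finds a reaction energy that comes to -9.1 kcal/mol between the separate, relaxed molecules of the two sides, in electronic energy at B3LYP-D3(BJ)/def2-SVP in the gas phase.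

What happens when the structures stay as they are and only the energy is evaluated anew? Take B3LYP/def2-SVP next, which keeps the basis set of the geometry's own level. This single point yields a barrier of 21.8 kcal/mol above the separated molecules, in electronic energy at B3LYP/def2-SVP//B3LYP-D3(BJ)/def2-SVP in the gas phase. Its value for the whole step is a reaction energy that comes to 0.0 kcal/mol between the separate, relaxed molecules of the two sides, in electronic energy at B3LYP/def2-SVP//B3LYP-D3(BJ)/def2-SVP in the gas phase. Going from B3LYP-D3(BJ)/def2-SVP to B3LYP/def2-SVP//B3LYP-D3(BJ)/def2-SVP, in electronic energy in the gas phase, raises the barrier, counted from the separated molecules, by 9.0 kcal/mol.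

Now the basis set changes too. The two remaining levels, M06-2X/6-311+G(d,p) and ωB97X-D/6-311+G(d,p), share one basis set. What does each of them give? The first of the pair yields a barrier of 13.6 kcal/mol above the separated molecules, in electronic energy at M06-2X/6-311+G(d,p)//B3LYP-D3(BJ)/def2-SVP in the gas phase. Its value for the whole step is a reaction energy that comes to -13.7 kcal/mol between the separate, relaxed molecules of the two sides, in electronic energy at M06-2X/6-311+G(d,p)//B3LYP-D3(BJ)/def2-SVP in the gas phase. Going from B3LYP-D3(BJ)/def2-SVP to M06-2X/6-311+G(d,p)//B3LYP-D3(BJ)/def2-SVP, in electronic energy in the gas phase, moves the barrier, counted from the separated molecules, by 0.8 kcal/mol: the two values count as about the same.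

The second of the pair yields a barrier of 14.4 kcal/mol above the separated molecules, in electronic energy at ωB97X-D/6-311+G(d,p)//B3LYP-D3(BJ)/def2-SVP in the gas phase. For the whole step, the calculation has a reaction energy that comes to -14.5 kcal/mol between the separate, relaxed molecules of the two sides, in electronic energy at ωB97X-D/6-311+G(d,p)//B3LYP-D3(BJ)/def2-SVP in the gas phase. Going from B3LYP-D3(BJ)/def2-SVP to ωB97X-D/6-311+G(d,p)//B3LYP-D3(BJ)/def2-SVP, in electronic energy in the gas phase, raises the barrier, counted from the separated molecules, by 1.6 kcal/mol.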